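What happens to the bonds in `C[S@:9](=O)[O:5][CH2:4][CH:3]=[CH2:7]>>C[S@@:9](=O)([CH2:7][CH:3]=[CH2:4])=[O:5]`?

C7-S9 has to form and C4-O5 has to break. As drawn, from left to right, this step is a [2,3] rearrangement of an allyl sulfinate to an allyl sulfone. On the left stands the allyl sulfinate: sulfur S9 carries a methyl group, a doubly bonded oxygen and the singly bonded O5, and O5 carries the allyl chain through its methylene carbon C4. In that chain C3 bears one hydrogen and is doubly bonded to the terminal methylene carbon C7. On the right stands the allyl sulfone: S9 carries a methyl group, two doubly bonded oxygens and the allyl chain, attached through C7. New on the product side is C7-S9, which joins sulfur to a methylene carbon. Gone is C4-O5, and O5 is bonded to sulfur alone. O5-S9 rises to a double bond. C7-C3 drops to a single bond. C3-C4 rises to a double bond, with C4 as the terminal methylene carbon of the product.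

Both levels are run on one set of geometries, from B3LYP-D3(BJ)/def2-SVP; by reaction energy is meant the difference between the reactant and the product, each at its lowest located minimum; all energies are electronic energies in the gas phase. From M06-2X/def2-TZVP to ωB97M-V/def2-TZVP this step's reaction energy goes from -10.4 kcal/mol to -12.7 kcal/mol: the reaction energy shifts by -2.3 kcal/mol. Within the class, over 97 counted steps, the shift has its median at -2.1 kcal/mol; -2.4 kcal/mol to -1.8 kcal/mol holds eight of ten; this step, one of those counted, lies inside that span. With a further step of this class in hand, the estimate of the reaction energy at ωB97M-V/def2-TZVP is the value at M06-2X/def2-TZVP less 2.1 kcal/mol, usually to within 0.3 kcal/mol (how far that span reaches from its median); such a margin covers the move from one level to the other and says nothing of the error left at the second. This step by the rule: -10.4 kcal/mol less 2.1 kcal/mol comes to -12.5 kcal/mol; the calculation at ωB97M-V/def2-TZVP has -12.7 kcal/mol; the two values lie 0.2 kcal/mol apart, inside the margin.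

How often such an estimate holds was counted on some computed cases of the class; for further cases it may hold less often.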